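Start with the drawing, class, and read `CC(C)(C)[N+:4](=[CH2:9])[O-:8].C[C:3]#[CH:2]>>CC(C)(C)[N:4]1[CH2:9][C:3](C)=[CH:2][O:8]1` from left to right. On N4 you find a tert-butyl group; N4 also carries the formal positive charge, a double bond to the methylene end C9 and a single bond to O8, which carries the formal negative charge. In the other partner, `[CH:2]#[C:3]C`, a triple bond joins C2, which bears a hydrogen, to C3, which bears a methyl group.

What happens to these atoms in every member? Two bonds form, C9-C3 and O8-C2, and nothing breaks as drawn. C9-N4 drops to a single bond, and C3-C2 goes from triple to double as drawn. The reacting atoms C9, N4, O8, C2 and C3 form a ring of five atoms at the transition state. The product `CC1=CON(C(C)(C)C)C1` is that ring, closed.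

What changes from member to member? One thing: the group on C3, a carbon that takes up a new bond. The partner with N4 stays the same throughout, and C2 keeps its hydrogen. Sort the groups by the atom that touches C3. Carbon does in three members: the methyl member, the hydroxymethyl member with `C#CCO` and the trifluoromethyl member with `C#CC(F)(F)F`. Oxygen does in the methoxy member, with `C#COC`, and sulfur in the methylthio member, with `C#CSC`. A halogen does in the remaining two, the bromo member with `C#CBr` and the chloro member with `C#CCl`.

Keep these questions open. How high is the barrier for each member? Does the reaction energy go with it? And what of the new bonds and the charges on C3 and C2 at the transition state?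

For the energies you need one convention: energies are given in electronic energy at ωB97M-V/def2-TZVP//B3LYP-D3(BJ)/def2-SVP in the gas phase, unless something else is named, and a barrier is counted from the separated molecules. Begin with carbon on C3. The highest barrier in electronic energy above the separated molecules at ωB97M-V/def2-TZVP//B3LYP-D3(BJ)/def2-SVP in the gas phase in the series is 16.2 kcal/mol, for the methyl member. For the hydroxymethyl group the calculation gives a barrier for the hydroxymethyl member of 12.6 kcal/mol in electronic energy above the separated molecules at ωB97M-V/def2-TZVP//B3LYP-D3(BJ)/def2-SVP in the gas phase. The lowest barrier in electronic energy above the separated molecules at ωB97M-V/def2-TZVP//B3LYP-D3(BJ)/def2-SVP in the gas phase in the series is 5.9 kcal/mol, for the trifluoromethyl member. Turn to oxygen and sulfur: the barrier in electronic energy above the separated molecules at ωB97M-V/def2-TZVP//B3LYP-D3(BJ)/def2-SVP in the gas phase for the methylthio member, 10.2 kcal/mol, is lower than that for the methoxy member, 13.7 kcal/mol. And the two halogens? The barrier in electronic energy above the separated molecules at ωB97M-V/def2-TZVP//B3LYP-D3(BJ)/def2-SVP in the gas phase for the chloro member, 13.1 kcal/mol, is higher than that for the bromo member, 12.0 kcal/mol.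

Now the reaction energies. In rising order of the reaction energy in electronic energy between the separate, relaxed molecules of the two sides at ωB97M-V/def2-TZVP//B3LYP-D3(BJ)/def2-SVP in the gas phase: the trifluoromethyl member, -58.2 kcal/mol; the bromo member, -54.2 kcal/mol, and the chloro member, -54.1 kcal/mol, and the methoxy member, -53.5 kcal/mol, about the same; the hydroxymethyl member, -51.2 kcal/mol; the methylthio member, -49.8 kcal/mol; the methyl member, -47.1 kcal/mol. Does the reaction energy go along with the barrier here?

Among the seven members, in eleven of the sixteen pairs that differ in both, the lower barrier in electronic energy above the separated molecules at ωB97M-V/def2-TZVP//B3LYP-D3(BJ)/def2-SVP in the gas phase goes with the lower reaction energy between the separate, relaxed molecules of the two sides, in the other five with the higher: the two do not go one way together; in two further pairs the barrier differs though the reaction energy does not.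

Turn now to the saddle point itself. For what comes next, the charges are IAO charges and the bond orders are of Wiberg's kind, in the IAO basis, at B3LYP-D3(BJ)/def2-SVP. Where does it stand on the path? The transition state is early in all seven members. And how long are the two new bonds? The optimised structure of the methoxy member has C9-C3 at 2.10 Å and O8-C2 at 2.26 Å at the transition state of the methoxy member. In the chloro member you find C9-C3 at 2.17 Å and O8-C2 at 2.17 Å at the transition state of the chloro member. The methylthio member has C9-C3 at 2.23 Å and O8-C2 at 2.05 Å at the transition state of the methylthio member, and O8-C2 and C9-C3 are about equally far along at the transition state of the methylthio member. The trifluoromethyl member has C9-C3 at 2.20 Å and O8-C2 at 2.07 Å at the transition state of the trifluoromethyl member, and at the transition state of the trifluoromethyl member, C9-C3 and O8-C2 are about equally far along. The hydroxymethyl member has C9-C3 at 2.17 Å and O8-C2 at 2.09 Å at the transition state of the hydroxymethyl member, and C9-C3 and O8-C2 are about equally far along at the transition state of the hydroxymethyl member.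

What about charge? Look at C3, the atom carrying the group. In rising order of the charge on C3 at the transition state: the methylthio member, -0.27 e; the bromo member, -0.22 e; the trifluoromethyl member, -0.17 e, and the chloro member, -0.15 e, about the same; the hydroxymethyl member, -0.11 e; the methyl member, -0.08 e; the methoxy member, 0.10 e. Does the charge on C3 at the transition state go along with the barrier here?

Among the seven members, in fourteen of the seventeen pairs that differ in both, the lower barrier in electronic energy above the separated molecules at ωB97M-V/def2-TZVP//B3LYP-D3(BJ)/def2-SVP in the gas phase goes with the more negative charge on C3 at the transition state, in the other three with the more positive; in one further pair the barrier differs though that charge does not.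

Now C2, the carbon with the hydrogen. In rising order of the charge on C2 at the transition state: the methoxy member, -0.28 e; the chloro member, -0.18 e, and the methylthio member, -0.18 e, and the methyl member, -0.17 e, and the bromo member, -0.16 e, and the hydroxymethyl member, -0.16 e, about the same; the trifluoromethyl member, -0.10 e. Does the charge on C2 at the transition state go along with the barrier here?

Among the seven members, in nine of the ten pairs that differ in both, the lower barrier in electronic energy above the separated molecules at ωB97M-V/def2-TZVP//B3LYP-D3(BJ)/def2-SVP in the gas phase goes with the less negative charge on C2 at the transition state, in the other one with the more negative; in eight further pairs the barrier differs though that charge does not.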